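`O=[C:3]([N:1]=[N+:8]=[N-:5])[CH2:9]C1CC1>>[N:5]#[N:8].O=[C:3]=[N:1][CH2:9]C1CC1`

`CC(=O)OC[CH2:9][C:3](=O)[N:1]=[N+:8]=[N-:5]>>CC(=O)OC[CH2:9][N:1]=[C:3]=O.[N:8]#[N:5]`

The two reactions drawn here belong to one class: read from left to right, each is a Curtius rearrangement.

Both the cyclopropyl member and the acetoxymethyl member start from an acyl azide. The carbonyl carbon C3 bears an oxygen, the methylene carbon C9 and the azide chain, in which N1 is bonded to C3, N8 stands in the middle with a formal positive charge, and N5 is the end atom with a formal negative charge. The bond changes as drawn are common to the two reactions. The C9-C3 bond breaks and the C9-N1 bond forms, so C9 ends up bonded to N1 in place of C3. The N1-N8 bond breaks in the same step, and N8 and N5 are released as dinitrogen. C3-N1 rises to a double bond, and N5-N8 to a triple bond. The one group that differs stands on C9 itself, an atom that gains one bond and loses another. In the cyclopropyl member this group is a three-membered carbon ring, joined to C9 through one ring carbon. In the acetoxymethyl member it is a methylene carbon bearing the single-bonded oxygen of an acetate ester. The other product in each case is an isocyanate, in which C3 is double-bonded to its oxygen and to N1, and the group of the member remains on C9.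

The barriers are given at B3LYP-D3(BJ)/def2-SVP, in the gas phase, all of them; one set of geometries, from B3LYP-D3(BJ)/def2-SVP, serves both kinds of energy, and the harmonic frequencies come from there too; a barrier means, for both members, the height above the reactant at its lowest located minimum; two barriers that lie 1.0 kcal/mol or less apart count as too close to call; zero-point-corrected means that the zero-point energy of the harmonic vibrations is added to the electronic energy.

In electronic energy, the cyclopropyl member has a barrier of 34.9 kcal/mol and the acetoxymethyl member one of 36.1 kcal/mol; the gap is 1.2 kcal/mol, and the lower barrier is the cyclopropyl member's.

The barriers in the zero-point-corrected energy are 32.1 kcal/mol for the cyclopropyl member and 33.1 kcal/mol for the acetoxymethyl member: the two lie 1.0 kcal/mol apart, too close to call.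

Between electronic energy and the zero-point-corrected energy the two barriers move by -2.8 kcal/mol (the cyclopropyl member) and -3.0 kcal/mol (the acetoxymethyl member); the acetoxymethyl member's barrier less the cyclopropyl member's makes a gap of +1.2 kcal/mol before the change and of +1.0 kcal/mol after, a move of 0.2 kcal/mol.

Among 297 counted pairs that 203 reactions of the class form, by size, the median move is 3.0 kcal/mol for a barrier and 0.1 kcal/mol for a gap, and eight gaps of ten move by 0.2 kcal/mol or less; 146 of the pairs have a gap that is called in electronic energy: in the zero-point-corrected energy the order is kept in 141 of these, turned round in none and too close to call in 5; this pair is among those counted.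

With a further pair of the class in view, carry the gap over from electronic energy to the zero-point-corrected energy unchanged and allow 0.2 kcal/mol, which covers eight cases of ten; a single barrier is another matter: its median move, 3.0 kcal/mol, is at least twice the gap's, 0.1 kcal/mol; none of these numbers says how accurate the harmonic treatment is.

With 0.2 kcal/mol, the move of this pair's gap lies within the allowance of 0.2 kcal/mol; the order of the two is called in electronic energy and too close to call in the zero-point-corrected energy.

How often such an estimate holds was counted on some computed cases of the class; for further cases it may hold less often.

The electronic barriers are better taken from ωB97M-V/def2-TZVP, which on the same geometries gives 26.9 kcal/mol for the cyclopropyl member and 28.1 kcal/mol for the acetoxymethyl member.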